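Start with what sits on the reacting atoms. The first molecule is fluoroketene, `O=[C:1]=[CH:3]F`. Its end carbon C3 carries one fluorine and one hydrogen, and it is double-bonded to C1. C1 is the middle carbon of the chain: it has a double bond to C3 on one side, a double bond to its own oxygen on the other, and no substituent at all. The second molecule is trifluoroacetaldehyde, `FC(F)(F)[CH:6]=[O:7]`. Its aldehyde carbon C6 carries one hydrogen and a trifluoromethyl group, and it is double-bonded to the aldehyde oxygen O7, which carries nothing else. So one fluorine sits directly on a reacting carbon of the ketene, while the three fluorines of the aldehyde sit on the carbon next to C6.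

The whole change, with its labels, is `O=[C:1]=[CH:3]F.FC(F)(F)[CH:6]=[O:7]>>O=[C:1]1[C@@H:3](F)[C@H:6](C(F)(F)F)[O:7]1`. The C3-C6 bond forms between the end carbon of the ketene and the aldehyde carbon. The C1-O7 bond forms between the middle carbon of the ketene and the aldehyde oxygen. The C3-C1 double bond drops to a single bond, and the C6-O7 double bond drops to a single bond. The oxygen on C1 keeps its double bond to that carbon and stays outside the new ring.

The product, `O=[C:1]1[C@@H:3](F)[C@H:6](C(F)(F)F)[O:7]1`, is a beta-lactone, a cyclic ester with a four-membered ring. Its ring runs from C1 to C3 to C6 to O7 and back to C1. C1 is now the carbonyl carbon of the ester, bonded to the ring oxygen O7. The fluorine stays on C3, beside the carbonyl carbon, and C3 keeps its hydrogen. The trifluoromethyl group stays on C6, beside the ring oxygen, and C6 keeps its hydrogen. The two fluorinated substituents thus end up on neighbouring ring carbons, and both C3 and C6 are drawn as stereocentres.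

This reaction's class has a card, which rests on 31 reactions of our own computing; each is, as drawn, a [2+2] cycloaddition of a ketene with a carbonyl compound to a beta-lactone, and has a path that joins its two ends; all of them pair a monosubstituted ketene with an aliphatic aldehyde, and have 9 to 12 non-hydrogen atoms in all. At ωB97M-V/def2-TZVP//B3LYP-D3(BJ)/def2-SVP in the gas phase, all energies are electronic; a barrier counts from the separated molecules. The card's median barrier is 17.9 kcal/mol, and eight of ten of its barriers lie between 11.7 kcal/mol and 23.1 kcal/mol. As an estimate for a member left out, the median of the others has a mean absolute error of 3.3 kcal/mol; for 48% of the members it lies within two kcal/mol. The card's estimate for this reaction, made without it, comes to 17.9 kcal/mol. The barrier from the calculation itself is 11.1 kcal/mol. That lies under the lower end of the span of the card's middle eight tenths. The estimate missed by 6.8 kcal/mol, too high; that is larger than the card's mean error of 3.3 kcal/mol. At the saddle point, C3-C6: between 2.10 Å and 2.45 Å in eight of ten of the card's reactions, 2.33 Å by the card's estimate, 2.25 Å in the calculation; C1-O7: between 1.68 Å and 2.10 Å in eight of ten of the card's reactions, 1.81 Å by the card's estimate, 2.02 Å in the calculation. The saddle point is early, judged by how far the bond changes have come.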